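Notes to self on the cycloaddition `Cl[c:4]1o[cH:9][cH:5][cH:3]1.COC(=O)[C:1](Br)=[CH2:8]>>COC(=O)[C@:1]1(Br)[C@@H:9]2O[C@@:4](Cl)([CH:3]=[CH:5]2)[CH2:8]1`.

On seeing the structures, the forecaster thought of a cycloaddition in which both new carbon-carbon bonds close through a single transition state. The forecaster reasoned that the oxygen-containing ring would have to surrender part of its stabilisation on the way. It reasoned that this should make the climb costlier than for an open-chain diene. The forecaster argued that the ester group on the alkene should help by drawing electron density away, and it thought the barrier should end up near what it took as usual for this kind of pairing.

On the lengths, the forecaster expected two unequal forming bonds. C8 is the unsubstituted methylene end of the alkene. The forecaster judged that C8 would be the electrophilic and open end, so that C4-C8 should be the shorter contact at the transition state. C1 carries both the bromine and the ester group. The forecaster assumed that this load would hold C9-C1 back and that this bond should stay long. The chlorine on C4 was expected to change the picture only slightly. With one bond on its way and the other one trailing, the forecaster concluded that the transition state should sit midway along the path.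

Now what anyone can read from the drawings, to keep the labels straight. For naming, partner A is `Cl[c:4]1[cH:3][cH:5][cH:9]o1`, which bears C3, C4, C5 and C9, and partner B is `[CH2:8]=[C:1](Br)C(=O)OC`, which bears C1 and C8. C4 bears the chlorine and C9 a hydrogen; both flank the ring oxygen. In the product, C4 and C9 are still joined through that oxygen, which becomes the bridge of a bicyclic skeleton. C4-C8 forms and C9-C1 forms. C3-C5 rises to a double bond. C8-C1 drops to a single bond. The reacting atoms form a ring of six at the saddle point, and the arrangement there is exo with the ester s-cis.

Geometry comes next in my notes. The optimised saddle point has C4-C8 measuring 1.92 Å at the transition state. On that distance, the forecast of 2.15 Å for C4-C8 is 0.23 Å longer than the calculated value. The second contact comes out as C9-C1 measuring 2.44 Å. The forecast of 2.60 Å for C9-C1 is 0.16 Å longer than the calculated value. For reference, the finished bonds are C4-C8 measuring 1.56 Å at the product end of the path and C9-C1 measuring 1.57 Å. The saddle point is a proper one, with a single imaginary frequency of 478i cm-1, and within that mode C4-C8 makes up 74% of the stretching of the two forming bonds in the imaginary mode.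

How far has each bond come? A convention before any such figure: the charges are IAO charges and the bond orders are of Wiberg's kind, in the IAO basis, at B3LYP-D3(BJ)/def2-SVP. In these terms C4-C8 has covered 56% of the way to its product bond order at the transition state, while C9-C1 has covered 28% of the way to its product bond order. Along the former diene, the calculation finds a bond order of 1.55 for C3-C5 and a bond order of 1.21 for C4-C3. For the pair of new bonds, the two forming bonds have made 42% of their change in bond order on average. Regarding where the saddle point lies on the path, the blind forecast that the transition state would be central holds: this is a central transition state.

A quick look at electron flow. The orbitals show that the gap from the HOMO of partner B to the LUMO of partner A at B3LYP-D3(BJ)/def2-SVP, 7.1 eV, is larger than the gap from the HOMO of partner A to the LUMO of partner B at B3LYP-D3(BJ)/def2-SVP, 4.6 eV. At the saddle point partner A has given up 0.17 e of charge at the transition state.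

Energies go at the end of these notes. Convention for them: the level is ωB97M-V/def2-TZVP//B3LYP-D3(BJ)/def2-SVP in the gas phase and the energies are given in electronic energy, unless something else is named; a barrier is counted from the separated molecules. Splitting the climb into its parts, the 20.7 kcal/mol of electronic energy to distort partner A, the 13.0 kcal/mol of electronic energy to distort partner B and the electronic interaction energy of -19.7 kcal/mol between them add up to the barrier of 14.0 kcal/mol in electronic energy above the separated molecules at B3LYP-D3(BJ)/def2-SVP in the gas phase. Two other methods, for my own reference: a 10.8 kcal/mol barrier in electronic energy above the separated molecules at PBE0-D3(BJ)/def2-SVP//B3LYP-D3(BJ)/def2-SVP in the gas phase stands beside a 17.5 kcal/mol barrier in electronic energy above the separated molecules at ωB97X-D/def2-SVP//B3LYP-D3(BJ)/def2-SVP in the gas phase. For the whole reaction the computed figure is a -18.4 kcal/mol reaction energy in electronic energy between the separate, relaxed molecules of the two sides at ωB97M-V/def2-TZVP//B3LYP-D3(BJ)/def2-SVP in the gas phase. The reference value to keep is an 18.4 kcal/mol barrier in electronic energy above the separated molecules at ωB97M-V/def2-TZVP//B3LYP-D3(BJ)/def2-SVP in the gas phase. Set against that number, the blind forecast of 22.0 kcal/mol for the barrier in electronic energy above the separated molecules at ωB97M-V/def2-TZVP//B3LYP-D3(BJ)/def2-SVP in the gas phase lies 3.6 kcal/mol over the calculated value.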